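In `C[C@:8]1([CH:4]=O)[CH:3]=[CH:6][CH:7]=[C:9]1c1ccc(Cl)cc1>>C[C:8]1=[C:9](c2ccc(Cl)cc2)[CH:7]=[CH:6][C@@H:3]1[CH:4]=O`, the bond C4-C3 has to be made and the bond C4-C8 has to be broken. The step drawn here, read from left to right, is a [1,5]-sigmatropic shift of an acyl group around a cyclopentadiene ring.

What is the reactant? It is a ring of five carbons, running C8, C3, C6, C7, C9 and back to C8. C8 is the one saturated ring atom and a stereocentre. Beyond its two ring bonds it bears a methyl group and a formyl group, whose carbon is C4. The ring holds two double bonds, one between C3 and C6 and one between C7 and C9. C3, C6 and C7 each carry one hydrogen, and C9 carries a para-chlorophenyl group.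

Which atom receives the formyl group? C8 has two ring neighbours, C3 and C9. C3 is the one that receives it, and C3 bears a hydrogen, whereas C9 bears the aryl ring. The formyl group stays whole, with its carbon-oxygen double bond intact on both sides of the arrow.

What happens to the bonds of the ring? C8-C9 rises to a double bond, and C6-C7 rises to a double bond. C3-C6 drops to a single bond, and C7-C9 drops to a single bond.

What is new in the product? C3 is now the saturated ring atom and the stereocentre, bearing its hydrogen and the formyl group. C8 now bears the methyl group alone, as a doubly bonded ring carbon beside the aryl-bearing C9.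

On geometries from B3LYP-D3(BJ)/def2-SVP throughout: electronic energies in the gas phase, with barriers from the reactant at its lowest located minimum. At M06-2X/def2-TZVP this step's barrier is 14.0 kcal/mol, at ωB97M-V/def2-TZVP 15.4 kcal/mol: a move by +1.4 kcal/mol. Eight of ten of the 136 steps of its class computed alike show a move between +1.2 kcal/mol and +1.9 kcal/mol, with a median of +1.6 kcal/mol: this step lies inside that span. For a next step of this class computed alike: add the class's median to the barrier at M06-2X/def2-TZVP and allow for 0.4 kcal/mol: in eight of ten or more of these steps the sum lay that near the barrier at ωB97M-V/def2-TZVP. On this step itself 14.0 kcal/mol with the median added gives 15.6 kcal/mol, 0.2 kcal/mol from the 15.4 kcal/mol at ωB97M-V/def2-TZVP: within that allowance; taken as it is, the barrier at M06-2X/def2-TZVP misses that at ωB97M-V/def2-TZVP by 1.4 kcal/mol; this step is itself among the 136 steps counted.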